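Student: What actually happens in this step of a nitrile imine, and what does it cost?

Tutor: Which atom moves here, and where does it stand at the transition state? Start from the drawing: `CC(C)(C)[C:6]#[N+:3][N-:7]/[CH:9]=[C:5](/C)[CH3:10]>>CC(C)(C)/[CH:6]=[N:3]/[N:7]=[CH:9]\[C:5](C)=[CH2:10]`. As drawn, from left to right, this step is a [1,6] shift of hydrogen from a methyl group, cis to the dipole on the far carbon of the vinyl group, to the nitrile carbon of an N-vinyl nitrile imine, giving an azine. This shift is one of two rival steps of this nitrile imine, and this record does not show it to beat the other, ring closure to a 4H-pyrazole.

Now read the left side atom by atom. C6 is the nitrile carbon, it carries the tert-butyl group, and it is triple-bonded to N3, the formally positive central atom of the dipole. N3 is joined to N7, the negative end, and N7 is joined to C9. C9 is double-bonded to C5, and C5 holds two methyl groups, one of which is C10, the carbon that bears H10.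

Compare this with the right side. H10-C6 forms and H10-C10 breaks. Along the chain, C10-C5 rises to a double bond, C5-C9 drops to a single bond, C9-N7 rises to a double bond, and N3-C6 drops to a double bond.

How long are the two bonds to H10 at the saddle point? The structures at the two ends of the path contain an H10-C10 distance of 1.11 Å at the reactant end of the path and an H10-C6 distance of 1.11 Å at the product end of the path. The saddle point itself, with a single imaginary frequency of 1279i cm-1, has H10-C6 at 1.38 Å and H10-C10 at 1.35 Å at the transition state.

How far has each bond come in electronic terms? Charges are IAO charges and bond orders are Wiberg bond orders in the IAO basis, at B3LYP-D3(BJ)/def2-SVP. H10-C6 has covered 47% of the way to its product bond order at the transition state, and H10-C10 has covered 49% of the way to its product bond order. H10-C10 and H10-C6 are about equally far along at the transition state, and this is a central transition state.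

Does H10 change its charge on the way? The calculation assigns H10 with a charge of 0.13 e at the reactant end of the path and H10 with a charge of 0.12 e at the transition state.

Does the path pause at an intermediate? The path has a single stage.

Now for the cost you asked about: how high is the barrier, and where does the step end? The setting, unless another is named: electronic energy, ωB97M-V/def2-TZVP//B3LYP-D3(BJ)/def2-SVP, the gas phase, with a barrier measured from the minimum at the reactant end of the path. The climb comes out as a 21.7 kcal/mol barrier at ωB97M-V/def2-TZVP//B3LYP-D3(BJ)/def2-SVP in the gas phase, in electronic energy, above the minimum at the reactant end of the path. The step closes with a -29.1 kcal/mol reaction energy at ωB97M-V/def2-TZVP//B3LYP-D3(BJ)/def2-SVP in the gas phase, in electronic energy, between the minima at the two ends of the path.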